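`CC[S:6]([CH2:3][CH3:8])=[N:7]C(=O)C(F)(F)F`

Start at the sulfur: S6 carries two ethyl groups and a double bond to nitrogen, and N7 carries a trifluoroacetyl group, whose carbonyl carbon bears the trifluoromethyl group. Take one of the ethyl groups: C3 is its methylene carbon, attached to S6, and C8 is its methyl carbon, which holds H8 beside two further hydrogens. N7 has no hydrogen on the left-hand side. The step as drawn: `CC[S:6]([CH2:3][CH3:8])=[N:7]C(=O)C(F)(F)F>>[CH2:8]=[CH2:3].CC[S:6][NH:7]C(=O)C(F)(F)F`. The step drawn here, read from left to right, is a syn elimination of a sulfilimine over five centres, the nitrogen taking the beta hydrogen, giving an alkene and a sulfenamide.

On the left stands one molecule, the sulfilimine `CC[S:6]([CH2:3][CH3:8])=[N:7]C(=O)C(F)(F)F`. On the right stand two molecules. One is ethene, `[CH2:8]=[CH2:3]`, made up of C3 and C8 with two hydrogens on each carbon. The other is the sulfenamide `CC[S:6][NH:7]C(=O)C(F)(F)F`, which contains S6, the other ethyl group, N7 and the trifluoroacetyl group. New on the product side is H8-N7, and N7 is now the atom that holds the former H8. Gone are H8-C8, the bond from the methyl carbon to its hydrogen, and C3-S6, the bond that tied the ethyl group to sulfur. C8-C3 rises to a double bond. The sulfur-nitrogen bond is drawn double on the left and single on the right.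

The class is one in which one molecule becomes two; both reaction energies are taken between the separate, relaxed molecules of the two sides, the reactant side's energy being taken off the product side's; the level is B3LYP-D3(BJ)/def2-SVP in the gas phase, for geometries and harmonic frequencies too; each species counts as an ideal gas at 1 atm, 298.15 K; what is called the entropy term is minus the temperature times the change of entropy: plus where entropy is lost, minus where it is gained. This step's reaction energy is 2.3 kcal/mol in electronic energy and -11.0 kcal/mol in free energy: a correction of -13.3 kcal/mol. One molecule ends as two, so vibration has turned into free motion: the entropy term alone comes to -11.4 kcal/mol; beside the entropy term stands -1.9 kcal/mol of zero-point energy and thermal enthalpy. Over all 8,900 computed steps in which one molecule becomes two, whatever their class, none larger than 27 non-hydrogen atoms, -15.2 kcal/mol is the median correction, and from -17.1 kcal/mol to -13.4 kcal/mol lie four in five; without a class to go by, the rule by the count of molecules gives the estimate: the electronic reaction energy less 15.2 kcal/mol, with a margin of 1.9 kcal/mol. The margin is too narrow for some kinds of splitting, though, which take off about 18 kcal/mol. Among 95 counted steps of this class the median correction is -13.7 kcal/mol; -15.0 kcal/mol to -13.3 kcal/mol holds four in five; the step told here stands at the upper end of that range. To estimate the reaction energy in free energy of a further step of this class, take 13.7 kcal/mol off its electronic reaction energy and allow a margin of 1.3 kcal/mol (how far that range reaches from its median: at least four in five of the counted steps stay within that margin); such a margin covers the correction alone and says nothing of how accurate either reaction energy is. Here the rule by the count of molecules yields -12.9 kcal/mol and the calculation -11.0 kcal/mol: a gap of 1.9 kcal/mol, inside that rule's margin of 1.9 kcal/mol. Worked with the class's median, 2.3 kcal/mol less 13.7 kcal/mol comes to -11.4 kcal/mol, which lies 0.4 kcal/mol from the computed -11.0 kcal/mol, inside the class's margin of 1.3 kcal/mol; the nearer estimate is the class's.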